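`CC(C)[C:5]1=[CH:3][CH2:2][C:7](=[O:4])[C@H:1]1C`

C2-C7 and C1-C7 are the two bonds that have to break in `CC(C)[C:5]1=[CH:3][CH2:2][C:7](=[O:4])[C@H:1]1C>>CC(C)/[C:5]([CH:3]=[CH2:2])=[CH:1]/C.[C-:7]#[O+:4]`. As drawn, from left to right, this step is a cheletropic loss of carbon monoxide from a cyclic ketone to a diene. Between atoms that start unbonded, no new bond has to be made. The reactant is a five-membered cyclic ketone in which C7, bearing the carbonyl oxygen O4, stands between the methylene carbon C2 and C1. C1 carries a methyl group and one hydrogen and is the stereocentre of the reactant; it is bonded to C5, which carries an isopropyl group. C3-C5 is the ring's double bond, and C3 carries one hydrogen. On the way to the diene, C3-C5 drops to a single bond, while C2-C3 and C5-C1 each rise to a double bond. C2 ends as a terminal methylene group, and the diene is drawn with the methyl group on C1 and the isopropyl group on C5 on opposite sides of C5-C1. C7 and O4 leave as carbon monoxide, drawn with a triple bond, a formal negative charge on C7 and a formal positive charge on O4. The level is B3LYP-D3(BJ)/def2-SVP throughout, and the kind of energy is electronic; each barrier stands above the reactant at its lowest located minimum; a solvent model enters by single points alone, on the geometries optimised in the gas phase. The barrier of this step is 57.3 kcal/mol in the gas phase, 59.4 kcal/mol in a conductor-like polarizable continuum model of acetonitrile: the change of medium shifts the barrier by +2.1 kcal/mol. Among the steps counted for the class, 453 in all, the shift of the barrier has +1.9 kcal/mol as its median and +1.0 kcal/mol to +2.4 kcal/mol as the span of eight in ten; this step belongs to those counted and lies within that span. When a further step of the class is taken up, the barrier in the conductor-like model of acetonitrile is estimated as the one in the gas phase plus 1.9 kcal/mol, the margin being 0.9 kcal/mol, the span's greatest distance from the median; such a margin leaves the continuum model's own error aside. With this step's own numbers the rule reads 57.3 kcal/mol plus 1.9 kcal/mol, or 59.2 kcal/mol, and the calculation in the conductor-like model of acetonitrile has 59.4 kcal/mol; the gap, 0.2 kcal/mol, lies inside the margin; the barrier in the gas phase, left as it is, lies 2.1 kcal/mol from the value computed in the conductor-like model of acetonitrile.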